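The question is how `N#C[C@H]1C[CH2:3][O:5]1` loses dihydrogen from a single ring carbon, how high the barrier is and in what manner the bonds change along the path.

The reactant is a four-membered ring made of three carbon atoms and one oxygen atom. C3 carries H3a and H3b, and its ring neighbours are O5 and a methylene group. The other neighbour of O5 is the ring carbon that bears the cyano group, so the cyano group sits on the carbon across the ring from C3. The products as drawn are `[H][H]` and `N#C[C@H]1C[C-:3]=[O+:5]1`, and in the second of these the ring is still closed. C3 now bears a negative formal charge and O5 a positive one. One bond forms, H3b-H3a. Two bonds break, C3-H3b and C3-H3a. C3-O5 rises to a double bond in the drawing. The methylene group and the cyano group keep the bonds they have, so the whole change is confined to C3, its two hydrogens and O5.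

From these structures alone, the forecaster reasoned that the oxygen would make the step conceivable. The emptying orbital at C3 should accept electron density from O5 as the hydrogens depart, and C3-O5 would acquire partial double-bond character. The forecaster judged the cyano group to be a spectator that could not interact directly with C3. The forecaster thought the barrier would be very high for loss of dihydrogen from a saturated carbon, and that O5 would bring it down somewhat. The forecaster pictured an asymmetric motion in which C3-H3b would lengthen first and H3b would swing toward H3a. H3a should follow only once H3b was well detached, and the new H3b-H3a bond should close near the end. C3-H3b would thus change before H3b-H3a. The forecaster concluded that the transition state would be late, because the product would lie much higher in energy than the reactant and the new bond would form only near the end. The forecaster expected a single transition state and a continuous descent, so the path should run in one stage.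

Now to the path itself. What follows is electronic energy at B3LYP-D3(BJ)/def2-SVP in the gas phase wherever nothing else is named, with each barrier counted from the minimum at the reactant end of the path. The bond orders are of Wiberg's kind, in the IAO basis.

What there is to look at in the molecule is how far H3a and H3b stand from each other and from C3. At 24% of the stretch of the path in which the bonds change the electronic energy at B3LYP-D3(BJ)/def2-SVP in the gas phase is 86.8 kcal/mol above the minimum at the reactant end of the path, with H3b-H3a at 1.11 Å (bond order 0.18), C3-H3b at 1.16 Å (0.75), C3-H3a at 1.68 Å (0.68). The blind forecast that C3-H3b would lengthen before C3-H3a does not hold: the motion is asymmetric, but it is C3-H3a that lengthens first.

The next landmark is the saddle point. Where along this stretch does it lie? The transition state comes at 37% of the stretch of the path in which the bonds change. As to its position, the blind forecast that the transition state would be late does not hold: judged by how far the bond changes have come, the transition state is central.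

How much energy does the saddle point demand? The calculation arrives at a barrier in electronic energy above the minimum at the reactant end of the path at B3LYP-D3(BJ)/def2-SVP in the gas phase that comes to 90.3 kcal/mol. Beside that figure stands a barrier in electronic energy above the minimum at the reactant end of the path at ωB97M-V/def2-TZVP//B3LYP-D3(BJ)/def2-SVP in the gas phase that comes to 93.4 kcal/mol. For the height of the saddle point, the blind forecast of 80.0 kcal/mol for the barrier in electronic energy above the minimum at the reactant end of the path at B3LYP-D3(BJ)/def2-SVP in the gas phase was 10.3 kcal/mol too low.

Do the bonds change together or one after the other? The midpoint of each bond's change is the mark to compare. C3-H3b is half changed at 43% of the stretch of the path in which the bonds change, and H3b-H3a is half changed at 44% of that stretch. C3-H3a is half changed at 39% of that stretch. Back at the saddle point itself, at the transition state, C3-H3b and H3b-H3a are about equally far along. Concerning the sequence of these two bonds, the blind forecast that C3-H3b would change before H3b-H3a along the path stays open: the calculation does not settle it.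

The same three contacts deserve one more look at the place where the stretch of bond change runs out. At 100% of the stretch of the path in which the bonds change the electronic energy at B3LYP-D3(BJ)/def2-SVP in the gas phase is 80.0 kcal/mol above the minimum at the reactant end of the path, with H3b-H3a at 0.77 Å (bond order 0.94), C3-H3b at 2.13 Å (0.05), C3-H3a at 2.72 Å (0.05). The whole step carries a reaction energy in electronic energy between the minima at the two ends of the path at B3LYP-D3(BJ)/def2-SVP in the gas phase that comes to 78.9 kcal/mol.

What of the course of the path as a whole? The blind forecast that the path would run in one stage holds: along the path the bonds change in one stage.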